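What can I say about this barrier before anything is computed for this molecule? I start with the drawings and nothing else.

The reactant is `C1[C@H]2N1CC21CC1`, with labels `C1CC12[C@H]1C[N:2]1[CH2:4]2`. I read it slowly. N2 is a ring nitrogen with three bonds to carbon. One of its neighbours is C4, a carbon that carries H4. C4 is also joined to the spiro carbon, which belongs to a three-membered carbon ring. N2 sits in a three-membered ring of its own as well.

The product is `[CH-]1[NH+]2C[C@@H]2C12CC2`, with labels `C1CC12[C@H]1C[NH+:2]1[CH-:4]2`. The carbon skeleton is as it was. The former H4 now sits on N2, which is drawn with a positive formal charge. C4 is drawn with a negative formal charge. So there are two changes to note. C4-H4 breaks. N2-H4 forms. The hydrogen goes from one atom to its direct neighbour, so the reacting atoms N2, C4 and H4 form a ring of three atoms at the transition state.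

That is the case. Which set of reactions can I hold it against?

The members of the class share this much: N2-H4 forms, and C4-H4 breaks, from one reactant molecule, in the data set of Grambow, Pattanaik and Green, computed anew at B3LYP-D3(BJ)/def2-SVP. Nothing else is shared by rule. The numbers of the class are counted over 52 of the reactions of this class from the data set of Grambow, Pattanaik and Green that we have computed anew, drawn by lot, each with a path of our own that joins its two ends.

Now I need energies, so I fix the convention once: unless something else is named, an energy here is an electronic energy at ωB97M-V/def2-TZVP on geometries from B3LYP-D3(BJ)/def2-SVP in the gas phase, and a barrier is counted from the minimum at the reactant end of the path.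

How high does this set lie? My anchor is a median barrier of the class of 75.6 kcal/mol in electronic energy above the minimum at the reactant end of the path. Toward the upper end I find a 90th-percentile barrier of the class of 88.3 kcal/mol. A median is not this molecule's barrier. I keep that in mind and move on.

How good is such a card when it is asked about a reaction it has not seen? Tested on itself, it shows a mean absolute error of 8.9 kcal/mol for the card's own estimate of the barrier in electronic energy (the median of the other members), each member left out in turn. As a count of close hits, for 10% of the members the left-out estimate lies within two kcal/mol of the calculated barrier.

What does the card say for my molecule, and where did that land? Here the class card's estimate of 75.3 kcal/mol for the barrier in electronic energy above the minimum at the reactant end of the path at ωB97M-V/def2-TZVP//B3LYP-D3(BJ)/def2-SVP in the gas phase, made without this reaction, came out 13.0 kcal/mol too low.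

Now the molecule's own numbers. For the hydrogen shift the calculation finds a barrier of 88.3 kcal/mol in electronic energy above the minimum at the reactant end of the path at ωB97M-V/def2-TZVP//B3LYP-D3(BJ)/def2-SVP in the gas phase. And where does the charge-separated product end up? It comes with a reaction energy of 58.3 kcal/mol in electronic energy between the minima at the two ends of the path at ωB97M-V/def2-TZVP//B3LYP-D3(BJ)/def2-SVP in the gas phase. On the position along the path, the saddle point is late.

The lengths remain. What does the set offer for the two bonds? I note a median N2-H4 length of 1.18 Å at the transition states of the class and a median C4-H4 length of 1.39 Å. For the breaking bond there is also a 10th-percentile C4-H4 length of 1.35 Å.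

I take the bonds one by one. For the bond to nitrogen, the class card's estimate of 1.18 Å for N2-H4 at the transition state, made without this reaction, came out 0.07 Å too long. For the bond to carbon, the class card's estimate of 1.39 Å for C4-H4 at the transition state, made without this reaction, came out 0.16 Å too short. The optimised saddle point of this molecule has lengths of 1.11 Å for N2-H4 and 1.55 Å for C4-H4 at the transition state.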